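In the reaction `FC(F)/[CH:5]=[CH:2]\[CH2:6][O:4][CH:1]=[CH2:7]>>FC(F)[C@H:5]([CH2:7][CH:1]=[O:4])[CH:2]=[CH2:6]`, a difluoromethyl group sits on C5, one carbon of the double bond C2-C5. The other carbon of that double bond, C2, carries the methylene carbon C6, and the difluoromethyl group and C6 are drawn on the same side of the double bond. C6 is bonded to the ether oxygen O4, and O4 also bears a vinyl group made up of C1 and C7, with C7 as its methylene end. The reactant is thus an allyl vinyl ether: O4 links the allyl unit C6, C2 and C5 to the vinyl unit C1 and C7. The six atoms C5, C2, C6, O4, C1 and C7 form an open chain whose two ends are C5 and C7. In the product, C7 and C5 are bonded to each other and C6 no longer bears O4, so C7-C5 forms and O4-C6 breaks. C1-O4 rises to a double bond, which gives the aldehyde group at C1. C6-C2 rises to a double bond, which gives a vinyl group on C5. C7-C1 drops to a single bond, and C2-C5 drops to a single bond. The reactant holds two double bonds and the product holds two, at new positions. C5 in the product is a stereocentre that bears a hydrogen, the difluoromethyl group, the new vinyl group and the methylene carbon C7. At the saddle point of this step, the reacting atoms C1, O4, C6, C2, C5 and C7 form a ring of six atoms in the shape of a boat.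

No structure was relaxed in a solvent: each number there rests on single points at the gas-phase geometries and is set against the gas phase; energies are electronic, at B3LYP-D3(BJ)/def2-SVP, the barrier counted from the minimum at the reactant end of the path; 0.5 kcal/mol or less counts as about the same. For this boat-shaped saddle point the calculation gives a barrier of 33.0 kcal/mol in the gas phase. C7-C5 is the one new carbon-carbon bond of the step, and it joins the two ends of the chain. The conductor-like model lowers the barrier by 0.7 kcal/mol in acetonitrile and lowers it by 0.4 kcal/mol in toluene: the second counts as about the same as in the gas phase. O4-C6 is the one bond that breaks, and it is the bond between the allyl unit and O4. SMD lowers the barrier by 0.6 kcal/mol in acetonitrile and lowers it by 0.5 kcal/mol in toluene: the second counts as about the same as in the gas phase. Which of the two continuum models is used, the conductor-like one or SMD, moves the barrier by no more than 0.5 kcal/mol for either solvent. Charges are IAO charges. The labelled atoms are C1, C2, O4, C5, C6 and C7 as drawn, the six atoms of the chain, and at them C7-C5 forms, O4-C6 breaks, C1-O4 and C6-C2 rise to double bonds, and C7-C1 and C2-C5 drop to single bonds. Signs aside, the labelled atoms bear 0.15 e more charge at the transition state than at the reactant end of the path. Of every 100 steps computed alike whose labelled atoms bear over 0.10 e more charge, signs aside, at the transition state, acetonitrile in the conductor-like model lowers the barrier in 64, leaves it about the same in 20 and raises it in 16: this step is one of the 64 with the lower barrier; in SMD acetonitrile lowers this step's barrier.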